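Which bonds between the labelled atoms have to be broken and which gain double-bond character in `COC(OC)/C(C)=[C:7]1/[CH2:8][C:6](=O)[O:9]1>>COC(OC)C(C)=[C:7]=[CH2:8].O=[C:6]=[O:9]`, and what barrier does the step carry? As drawn, from left to right, this step is a loss of carbon dioxide from a 4-alkylidene beta-lactone to an allene. C8-C6 and O9-C7 are the two bonds to be broken, and no bond forms between atoms that were apart in the reactant. The reactant holds both bonds in a four-membered ring of C6, C8, C7 and O9. In that ring C6 is the carbonyl carbon, bonded to the ring oxygen O9, to the methylene carbon C8 and to a carbonyl oxygen outside the ring. C7 is bonded to O9 and C8 and carries an exocyclic double bond to an alkene carbon, and that carbon bears a methyl group and a dimethoxymethyl group, whose carbon holds one hydrogen and two methoxy groups. In the products C8-C7 rises to a double bond, and C7 bears two double bonds, one to C8 and one to the alkene carbon, while C8 is a methylene end. C6-O9 rises to a double bond, and C6, now bonded to two oxygens alone by double bonds, stands apart as carbon dioxide. Barriers from the reactant at its lowest located minimum, in electronic energy, in the gas phase, on geometries optimised at B3LYP-D3(BJ)/def2-SVP. -3.4 kcal/mol: by so much this step's barrier moves from B3LYP-D3(BJ)/def2-SVP, 47.2 kcal/mol, to B3LYP-D3(BJ)/def2-TZVP, 43.8 kcal/mol. The class's own record, 60 steps computed alike: a median move of -3.6 kcal/mol, eight of ten from -4.1 kcal/mol to -2.8 kcal/mol: this step lies inside that span. For a next step computed alike expect the barrier at B3LYP-D3(BJ)/def2-TZVP within 0.8 kcal/mol of its barrier at B3LYP-D3(BJ)/def2-SVP plus the class's median: it held in eight of ten or more of these steps. This step's own barriers, 47.2 kcal/mol at B3LYP-D3(BJ)/def2-SVP and 43.8 kcal/mol at B3LYP-D3(BJ)/def2-TZVP, differ by 3.4 kcal/mol; once the median is added the distance is 0.2 kcal/mol (the sum: 43.6 kcal/mol): within the allowance. The 60 steps counted include this step. B3LYP-D3(BJ)/def2-TZVP puts this step's barrier too low: on the same geometries ωB97M-V/def2-TZVP gives 51.3 kcal/mol.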